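How high is the barrier for this step on cobalt? Here it is, a cobalt hydride turning into a cobalt alkyl: `[CoH:3]<-1(<-[CH2:4]=[CH:1]1COc1ccc(C(=O)Nc2ccccn2)cc1)(<-[P:2](c1ccccc1)(c1ccccc1)c1ccccc1)(<-[C-:5]#[O+])<-[C-]#[O+]>>[Co:3](<-[P:2](c1ccccc1)(c1ccccc1)c1ccccc1)([C@H:1](COc1ccc(C(=O)Nc2ccccn2)cc1)[CH3:4])(<-[C-]#[O+])<-[C-:5]#[O+]`. As drawn, the step is an insertion of an alkene into a cobalt-hydrogen bond that gives the branched alkyl. At the start Co3 bears triphenylphosphine and two carbon monoxide ligands. The metal also carries H3 and a terminal alkene, held side-on through C1 and C4. C1 bears an aryl ether arm that ends in a pyridyl amide. The hydrogen travels from the metal to C4, which becomes a methyl group, and C1 stays on Co3 as the alkyl carbon. C4-H3 forms, and Co3-H3 and Co3-C4 pass into an agostic contact.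

The drawing leaves some questions open. How does the alkene sit against the bond from Co3 to H3? Where does P2 stand during the move? Does the metal let go of the new methyl group at the end? Which spin state do the three points carry? Let us walk through them.

Both energies and geometries were obtained with a neural network potential, OrbMol v2; OrbMol v2 imitates ωB97M-V/def2-TZVPD, and a small network taught at that level on like steps corrected geometries and energies alike. The alkene starts turned across the bond from Co3 to H3 and has not fully lined up at the saddle point. At the start P2 stands beside H3 on Co3, and at the end it still stands beside H3. At the end H3 and C4 are held by Co3 in an agostic contact that is not drawn.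

Follow the hydrogen now. At the saddle point Co3-H3 comes to 1.48 Å; it is 1.47 Å in the first minimum and 1.75 Å in the second minimum. C4-H3 moves from 1.69 Å at the transition state to 1.16 Å in the second minimum. Then take the metal's hold on the alkene. Co3-C4 runs from 2.05 Å in the first minimum to 2.09 Å at the saddle and to 2.21 Å in the second minimum. Co3-C1 is 2.05 Å in the transition structure and 1.96 Å in the second minimum. The carbon-carbon link of the alkene comes next. C1-C4 comes to 1.40 Å in the transition structure, against 1.39 Å in the first minimum and 1.50 Å in the second minimum. Among the carbonyl ligands, C5 is the one to follow. Co3-C5 stands at 1.78 Å in the transition structure, against 1.81 Å in the first minimum and 1.75 Å in the second minimum. Angles at the saddle point complete the shape. The angle C1-Co3-H3 measures 88° at the saddle, and the angle Co3-H3-C4 is 82° at the transition state.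

Now the energies. The measure is gas-phase electronic energy, from the starting minimum. The path passes a saddle point 10.2 kcal/mol above the start. A single starting conformer lies behind the barrier. Counted from the start, the final form is 1.5 kcal/mol lower, leaving a barrier of 11.7 kcal/mol for the way back.

A few notes for the file. The complex was taken as a singlet at all three points. One arrangement of the ligands was computed. No other reactive group of the molecule was examined. Electronic energies contain no zero-point energy, while a hydrogen moves in this step.

The drawing fixed which carbon ends on cobalt, and the calculation did not choose it.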